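The frontier orbital energies open this walk through the step, and they belong to two molecules: partner A is `[CH2:9]=[N+:4]1CCC(=O)[N-:3]1`, which bears N3, N4 and C9, and partner B is `[O:1]=[C:8]1CCOCC1`, which bears O1 and C8. The calculation places the HOMO of partner A at -6.2 eV at B3LYP-D3(BJ)/def2-SVP, with the LUMO of partner A at -1.7 eV at B3LYP-D3(BJ)/def2-SVP. Its counterparts are the HOMO of partner B at -6.8 eV at B3LYP-D3(BJ)/def2-SVP and the LUMO of partner B at -0.7 eV at B3LYP-D3(BJ)/def2-SVP.

Which occupied orbital stands closest to the other molecule's empty one? The gap from the HOMO of partner A to the LUMO of partner B at B3LYP-D3(BJ)/def2-SVP, 5.5 eV, is larger than the gap from the HOMO of partner B to the LUMO of partner A at B3LYP-D3(BJ)/def2-SVP, 5.1 eV.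

What do these orbitals have to bring about? The step as drawn runs `O=C1CC[N+:4](=[CH2:9])[N-:3]1.C1C[C:8](=[O:1])CCO1>>O=C1CC[N:4]2[CH2:9][O:1][C:8]3(CCOCC3)[N:3]12`.

As drawn, from left to right, this step is a 1,3-dipolar cycloaddition of an azomethine imine to a carbonyl group.

Which bonds change? Partner A is a five-membered ring with a ring carbonyl group. In it, N3 carries the formal negative charge and is bonded to the carbonyl carbon, while N4 carries the formal positive charge and holds the methylene end C9 by a double bond. Partner B is a six-membered ring with one ring oxygen, and its ketone group is O1 on C8. Two bonds form: C9-O1 and N3-C8. C9-N4 drops to a single bond. O1-C8 drops to a single bond. The product has a new five-membered ring, which shares one carbon with the oxygen-bearing six-membered ring.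

How long are the new bonds at the saddle point? The optimised structure has C9-O1 at 1.91 Å and N3-C8 at 2.03 Å at the transition state. The path ends with C9-O1 measuring 1.41 Å at the product end of the path and N3-C8 measuring 1.48 Å.

Which of the two new bonds has come further? Charges are IAO charges and bond orders are Wiberg bond orders in the IAO basis, at B3LYP-D3(BJ)/def2-SVP. At the transition state, N3-C8 and C9-O1 are about equally far along: the structure has a C9-O1 bond order of 0.41 at the transition state and an N3-C8 bond order of 0.41. In figures of progress, C9-O1 stands at 43% of its change in bond order, and N3-C8 stands at 44% of its change in bond order.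

And the two drawn double bonds? The same structure has a C9-N4 bond order of 1.41 and an O1-C8 bond order of 1.38.

What do the charges do at the ends of the carbon-oxygen bond being made? The calculation has -0.22 e on C9 at the reactant end of the path and -0.02 e on C9 at the transition state. For O1 it has -0.44 e on O1 at the reactant end of the path and -0.47 e on O1 at the transition state.

Where between the two ends does this structure lie? The saddle point is central, with a synchronicity of 0.99 at the transition state. How many stages does the path take? The path runs in one stage.

How high is the climb? Unless the sentence names something else, read every energy as electronic energy at ωB97M-V/def2-TZVP on geometries from B3LYP-D3(BJ)/def2-SVP in the gas phase and every barrier as measured from the separated molecules. The calculation gives a 5.1 kcal/mol barrier above the separated molecules, in electronic energy at ωB97M-V/def2-TZVP//B3LYP-D3(BJ)/def2-SVP in the gas phase.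

Where does the step end? It ends with a -26.6 kcal/mol reaction energy between the separate, relaxed molecules of the two sides, in electronic energy at ωB97M-V/def2-TZVP//B3LYP-D3(BJ)/def2-SVP in the gas phase.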